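`COC[NH2+:8][BH3-:1].[CH2:7]=[O:9]>>COC[NH:8][BH2:1].[CH3:7][OH:9]`

`C[Si](C)(C)C[NH2+:8][BH3-:1].[CH2:7]=[O:9]>>C[Si](C)(C)C[NH:8][BH2:1].[CH3:7][OH:9]`

Taken from left to right as drawn, the one reaction is a transfer of two hydrogens from an amine borane to a carbonyl group and so is the other.

Formaldehyde stands on the left-hand side of both reactions, and methanol on the right-hand side of both. Beside formaldehyde, the methoxymethyl member starts from the amine borane with a methoxymethyl group on N8, and its right-hand side holds the aminoborane that carries this group. The (trimethylsilyl)methyl member is drawn in the same way, with a (trimethylsilyl)methyl group in that place. In both reactions, the right-hand side has two bonds that the left-hand side does not: H8-O9 and H1-C7. The bonds H8-N8 and B1-H1 are gone, and C7-O9 drops to a single bond. The group on N8 is the one change from member to member. On each side of each reaction, its methylene carbon is bonded directly to N8, an atom whose bonds change. The methoxy oxygen and the silicon are each one atom beyond that methylene carbon.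

The reaction energies compared are electronic ones, for the gas phase; a difference of 1.0 kcal/mol or less is too close to call; above that, the lower reaction energy is the more negative or less positive one; reactants and products keep the structures optimised at B3LYP-D3(BJ)/def2-SVP, at whichever level their energy is computed; right-hand side less left-hand side, taken between the separate, relaxed molecules of the two sides: that is either member's reaction energy.

At M06-2X/def2-TZVP, -30.3 kcal/mol is computed as the reaction energy of the methoxymethyl member, -27.3 kcal/mol as that of the (trimethylsilyl)methyl member, so that the methoxymethyl member lies 3.0 kcal/mol lower.

At ωB97M-V/def2-TZVP the methoxymethyl member shows a reaction energy of -27.8 kcal/mol, the (trimethylsilyl)methyl member one of -25.2 kcal/mol; the difference comes to 2.6 kcal/mol, and the lower value belongs to the methoxymethyl member.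

Run the (trimethylsilyl)methyl member's reaction forwards and the methoxymethyl member's backwards, on paper: the energy of that exchange is the (trimethylsilyl)methyl member's reaction energy less the methoxymethyl member's.

From M06-2X/def2-TZVP to ωB97M-V/def2-TZVP, +2.5 kcal/mol is the shift of the methoxymethyl member's reaction energy and +2.1 kcal/mol that of the (trimethylsilyl)methyl member's; the difference was +3.0 kcal/mol and becomes +2.6 kcal/mol: a change of 0.4 kcal/mol.

For this class the count runs over 271 pairs, which draw on 249 reactions: by size, reaction energies shift by 2.3 kcal/mol in the median and differences change by 0.1 kcal/mol; eight in ten differences change by no more than 0.3 kcal/mol; of 196 pairs with a lower member at M06-2X/def2-TZVP, that member is still the lower at ωB97M-V/def2-TZVP in 191, the other one in none, and the call is too close in 5; this pair was itself counted.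

If a further pair from the class is to be judged, carry the difference at M06-2X/def2-TZVP over unchanged; eight times out of ten the difference at ωB97M-V/def2-TZVP lies within 0.3 kcal/mol of that; the lower member stays the lower in 191 of 196 pairs that can be ranked; the 0.1 kcal/mol of a difference compares with 2.3 kcal/mol for a reaction energy on its own: at least double; agreement between the two settings is counted; the accuracy of either level is a separate matter.

This pair: a change of 0.4 kcal/mol in the difference, outside the 0.3 kcal/mol that covers eight pairs in ten; the ranking is the same both times: the methoxymethyl member lies lower at M06-2X/def2-TZVP and at ωB97M-V/def2-TZVP.

How often such an estimate holds was counted on some computed cases of the class; for further cases it may hold less often.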